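`CC(C)/[CH:5]=[S+:1]/[O-:8].CO[C:7]#[C:6]C`

Two bonds have to be made, C5-C6 and O8-C7, and the drawing shows where: `CC(C)/[CH:5]=[S+:1]/[O-:8].CO[C:7]#[C:6]C>>CO[C:7]1=[C:6](C)[C@@H:5](C(C)C)[S:1][O:8]1`. No bond comes apart outright: C5-S1 drops to a single bond and C6-C7 drops to a double bond. As drawn, from left to right, this step is a 1,3-dipolar cycloaddition of a sulfine (a thiocarbonyl oxide) to an alkyne. This sulfine has two forms, and this step starts from the one with the larger group on carbon across from the oxygen; its barrier and reaction energy count from that form alone.

Partner A is `CC(C)/[CH:5]=[S+:1]/[O-:8]`, which bears S1, C5 and O8, and partner B is `C[C:6]#[C:7]OC`, which bears C6 and C7. Now the groups. C5 carries an isopropyl group and a hydrogen, C6 a methyl group and C7 a methoxy group. In the drawing, S1 carries a formal positive charge and O8 a formal negative one. The product holds a five-membered ring of S1, O8, C7, C6 and C5, and C6-C7 is its double bond.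

The drawing leaves several things open. Do the two new bonds grow in step, or does one run ahead of the other? How long are they at the saddle point, and how much of the change has happened there? Which partner hands over electrons? What does it cost to bend each partner, and how high is the barrier?

By bond order is meant the Wiberg bond order in the IAO basis, by charge the IAO charge, at B3LYP-D3(BJ)/def2-SVP. Start with the geometry. The optimised structure has C5-C6 at 2.18 Å and O8-C7 at 2.42 Å at the transition state. For comparison, the calculation has C5-C6 at 1.51 Å at the product end of the path and O8-C7 at 1.36 Å. How much bonding is there at the saddle point? C5-C6 stands at 36% of its change in bond order at the transition state, and O8-C7 stands at 18% of its change in bond order. Of the bonds that are giving way, the structure has a C5-S1 bond order of 1.32 and a C6-C7 bond order of 2.31. As for the sequence, along the path O8-C7 lags behind C5-C6. Where does this point lie between reactant and product? This is an early transition state, and along the path the bonds change in one stage.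

Now the electrons. Partner B has given up 0.13 e of charge at the transition state, and partner A has taken up 0.13 e of charge at the transition state. On the orbital side, the gap from the HOMO of partner A to the LUMO of partner B at B3LYP-D3(BJ)/def2-SVP, 8.1 eV, is larger than the gap from the HOMO of partner B to the LUMO of partner A at B3LYP-D3(BJ)/def2-SVP, 4.2 eV.

Next comes the cost of the bending, and the energies need a convention. Unless the sentence names something else, read every energy as electronic energy at ωB97M-V/def2-TZVP on geometries from B3LYP-D3(BJ)/def2-SVP in the gas phase and every barrier as measured from the separated molecules. The electronic distortion energy of partner A at B3LYP-D3(BJ)/def2-SVP in the gas phase, 12.2 kcal/mol, and that of partner B, 13.0 kcal/mol, are about the same. Set against that cost is an electronic interaction energy of -17.5 kcal/mol between the two distorted partners at the transition state at B3LYP-D3(BJ)/def2-SVP in the gas phase.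

How high is the climb in the end? The calculation gives a 19.0 kcal/mol barrier at ωB97M-V/def2-TZVP//B3LYP-D3(BJ)/def2-SVP in the gas phase, in electronic energy, above the separated molecules. And where does the step end? It comes out at a reaction energy of -63.2 kcal/mol at ωB97M-V/def2-TZVP//B3LYP-D3(BJ)/def2-SVP in the gas phase, in electronic energy, between the separate, relaxed molecules of the two sides.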